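`C/[N+:9]([CH2-:2])=[CH:7]/[C:1](C)=[O:4].Br[C:6]#[CH:3]>>C[N:9]1[CH2:2][CH:3]=[C:6](Br)[C@H:7]1[C:1](C)=[O:4]`

`C/[N+:9]([CH2-:2])=[CH:7]/[C:1](C)=O.c1ccc([C:6]#[CH:3])nc1>>C[N:9]1[CH2:2][CH:3]=[C:6](c2ccccn2)[C@H:7]1[C:1](C)=O`

The pair shown is made of two reactions of a single class: from left to right as drawn, a 1,3-dipolar cycloaddition of an azomethine ylide to an alkyne each time.

One thing separates the two drawings: the group on C6, a bromine atom in the bromo member and a 2-pyridyl ring in the 2-pyridyl member. The left-hand side of each reaction holds two molecules. One is the same azomethine ylide in both members: a nitrogen, N9, with the formal positive charge, carrying a methyl group, a methylene end C2 with the formal negative charge, and a double bond to C7, which bears an acetyl group. The other is a terminal alkyne, C6 triple-bonded to C3, with a hydrogen on C3 and the varied group on C6. The right-hand side of each reaction is one neutral molecule with a five-membered ring that has one nitrogen in it. Going round that ring, the atoms are N9, C2, C3, C6 and C7. Two bonds are new on the right: C7-C6 and C2-C3. No bond is gone outright. C6-C3 is a triple bond on the left and a double bond on the right. The nitrogen-carbon double bond of the ylide is a single bond on the right, and both formal charges are gone. The varied group stands directly on C6 on both sides, so on an atom whose bonds change. In the 2-pyridyl member, C6 is bonded to the ring carbon next to the pyridine nitrogen.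

Only the kind of energy changes; level and medium stay B3LYP-D3(BJ)/def2-SVP and the gas phase; reactants and products keep the structures optimised at B3LYP-D3(BJ)/def2-SVP, where their harmonic frequencies are computed as well; for both members the reaction energy is taken between the separate, relaxed molecules of the two sides, right-hand side less left-hand side; lower means more negative or less positive, and a lower member is named only where the two differ by more than 1.0 kcal/mol; each free energy is that of ideal gases at 1 atm and 298.15 K; two molecules end as one in both reactions: translation and rotation are given up for vibration, a loss of entropy that the free energy counts and the electronic energy does not.

In electronic energy, -75.0 kcal/mol is computed as the reaction energy of the bromo member, -73.5 kcal/mol as that of the 2-pyridyl member; the two differ by 1.5 kcal/mol, with the bromo member the lower.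

The reaction energies in free energy are -59.7 kcal/mol (the bromo member) and -56.0 kcal/mol (the 2-pyridyl member): the bromo member is lower in reaction energy by 3.7 kcal/mol.

Run the 2-pyridyl member's reaction forwards and the bromo member's backwards, on paper: the energy of that exchange is the 2-pyridyl member's reaction energy less the bromo member's.

The shifts from electronic energy to free energy are +15.3 kcal/mol (the bromo member) and +17.5 kcal/mol (the 2-pyridyl member); that takes the difference from +1.5 kcal/mol to +3.7 kcal/mol: a change of 2.2 kcal/mol.

Within the class (545 counted pairs from 374 reactions), by size, reaction energies shift by 17.7 kcal/mol in the median and differences change by 0.7 kcal/mol; eight in ten differences change by no more than 1.6 kcal/mol; a lower member can be named in electronic energy in 468 pairs: in free energy the same member is lower in 429, the other in none, and the call is too close in 39; this pair is part of that count.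

In the case of one more pair from this class, take the difference as it stands in electronic energy and use that value in free energy: eight pairs out of ten stay within 1.6 kcal/mol; the lower member stays the lower in 429 of 468 pairs that can be ranked; one reaction energy alone shifts by 17.7 kcal/mol in the median, at least double the 0.7 kcal/mol of a difference; the counts compare one setting with the other and give no verdict on the harmonic treatment.

For this pair the rule is off by 2.2 kcal/mol, a miss outside the 1.6 kcal/mol that covers eight pairs in ten; the bromo member stays the lower member, in electronic energy and in free energy.

How often such an estimate holds was counted on some computed cases of the class; for further cases it may hold less often.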